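What changes, atom by atom, when the open chain on the left of this step becomes the ring on the right?

Start with what the drawing puts on and beside the reacting atoms in `O=[N+]([O-])c1cccc(/[C:8]([CH:7]=[CH2:9])=[CH:3]/[CH:1]=[C:6]=O)c1>>O=[N+]([O-])c1cccc([C:8]2=[CH:7][CH2:9][C:6](=O)[CH:1]=[CH:3]2)c1`.

As drawn, from left to right, this step is a six-electron ring closure of a dienylketene to a cyclohexa-2,4-dienone.

On the left stands `[CH2:9]=[CH:7]/[C:8](=[CH:3]\[CH:1]=[C:6]=O)c1cccc([N+](=O)[O-])c1`. One reacting atom, C6, is the ketene carbon at the end of the chain: it bears no hydrogen, carries the oxygen by a double bond, and has a further double bond to C1. The other reacting atom, C9, is the methylene end of a vinyl group, with two hydrogens and a double bond to C7. C7 bears one hydrogen and is joined to C8. C8 bears no hydrogen; it carries an aryl ring, a phenyl ring with a nitro group meta to the point of attachment, and the nitro group is drawn with a positive nitrogen and a negative oxygen. C8 also has a double bond to C3, and C3 and C1 each bear one hydrogen and share a single bond.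

On the right stands `O=[C:6]1[CH:1]=[CH:3][C:8](c2cccc([N+](=O)[O-])c2)=[CH:7][CH2:9]1`, a cyclic ketone with a ring of six carbons: C6, C1, C3, C8, C7 and C9. C6 is now a carbonyl carbon with C1 and C9 as its carbon neighbours, and C9 is a ring methylene.

The new bond is C6-C9, and it closes the ring. No bond breaks outright in the drawing. C6-C1 drops to a single bond, as do C3-C8 and C7-C9. C1-C3 rises to a double bond, and so does C8-C7.

One set of geometries, optimised at B3LYP-D3(BJ)/def2-SVP, serves both levels; by reaction energy is meant the difference between the minima at the two ends of the path; electronic energies in the gas phase are used throughout. For this step the calculation gives a reaction energy of -27.5 kcal/mol at B3LYP-D3(BJ)/def2-SVP and of -25.2 kcal/mol at B3LYP-D3(BJ)/def2-TZVP: the reaction energy shifts by +2.3 kcal/mol. Among the 67 steps counted for this class, the median shift is +2.7 kcal/mol, with eight of ten between +2.2 kcal/mol and +3.1 kcal/mol; among those counted, this step lies inside that span. As to a further step of the class, add 2.7 kcal/mol to its reaction energy at B3LYP-D3(BJ)/def2-SVP to estimate the one at B3LYP-D3(BJ)/def2-TZVP, usually to within 0.5 kcal/mol (how far the span above reaches from its median); it is the shift's spread that the margin measures: how near either level comes to the true value is another matter. Worked on this step, -27.5 kcal/mol plus 2.7 kcal/mol makes -24.8 kcal/mol, where B3LYP-D3(BJ)/def2-TZVP gives -25.2 kcal/mol; 0.4 kcal/mol apart, inside the margin.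

How often such an estimate holds was counted on some computed cases of the class; for further cases it may hold less often.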